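Which bonds have to be made and broken in `C[BH-:3](C)[N+:5](C1OCCO1)=[CH2:4]>>C[B:3](C)[N:5](C1OCCO1)[CH3:4]`? H3-C4 forms and B3-H3 breaks. As drawn, from left to right, this step is a hydride shift from boron to carbon in the Lewis adduct of a borane and an imine. The step starts from the Lewis adduct of the borane and the imine, and the B-N bond stays; the saddle point and the path are computed here for that adduct alone, in the gas phase.

What do you have on the left? One molecule with two formal charges, minus on B3 and plus on N5. Take B3: it has four neighbours, namely two methyl carbons, H3 and N5. And N5? It has three neighbours: B3, a ring carbon, and C4, a methylene end joined to it by a double bond. That ring has five members, two oxygens and three carbons. The carbon on N5 stands between the two oxygens and bears one hydrogen; the other two ring carbons are methylene groups.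

What do you have on the right? One neutral molecule, with no formal charge on any atom. C4-N5 drops to a single bond. C4 bears three hydrogens, the former H3 among them, and is now a methyl group on N5. B3 has three neighbours: its two methyl carbons and N5.

Each reaction energy is taken between the reactant and the product, each at its lowest located minimum; both levels are run on one set of geometries, from B3LYP-D3(BJ)/def2-SVP; the comparison is of electronic energies in the gas phase. This step's reaction energy is -40.2 kcal/mol at B3LYP-D3(BJ)/def2-SVP and -39.5 kcal/mol at B3LYP-D3(BJ)/def2-TZVP: a shift of +0.7 kcal/mol. For this class (90 counted steps), the median shift is +1.3 kcal/mol and eight of ten fall between +0.9 kcal/mol and +1.6 kcal/mol; this step, one of those counted, lies under that span. Given a further step of the class, the estimate of the reaction energy at B3LYP-D3(BJ)/def2-TZVP is the value at B3LYP-D3(BJ)/def2-SVP plus 1.3 kcal/mol, allowing 0.4 kcal/mol, as far as that span reaches from the median; the margin tells how well the one level can stand in for the other in this class, not how accurate either is. Worked on this step, -40.2 kcal/mol plus 1.3 kcal/mol makes -38.9 kcal/mol, against -39.5 kcal/mol at B3LYP-D3(BJ)/def2-TZVP; the difference, 0.6 kcal/mol, is outside the margin.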